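Look at the two molecules with me, and begin with what sits on the reacting atoms. In `C[C-:8]=[N+:2]=[CH:5]C` the central nitrogen N2 carries the formal positive charge and is drawn with a double bond to each neighbouring carbon. C8 carries the formal negative charge and a methyl group; C5 carries a hydrogen and a methyl group. The partner, `N[CH:3]=O`, is small: C3 holds an amino group, a doubly bonded oxygen and the hydrogen H3.

What has to happen to reach `C/[CH:8]=[N:2]/[CH:5](C)[C:3](N)=O`? The bond C3-H3 breaks. The bond C8-H3 forms, and the bond C5-C3 forms too. The carbon of the amide group ends up on C5, and its former hydrogen ends up on C8. In the drawings, C5-N2 drops to a single bond, while the double bond between C8 and N2 stays.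

You now have the step. How high is the saddle point between the two sides? And how does that number depend on the level at which you ask for it? You need a convention before any energy is named: barriers are counted from the separated molecules; unless something else is named they are given in electronic energy, in the gas phase, at B3LYP-D3(BJ)/def2-SVP. That is also the level at which the geometries were optimised, and for this step it yields a barrier of 17.3 kcal/mol in electronic energy above the separated molecules at B3LYP-D3(BJ)/def2-SVP in the gas phase.

Now keep those geometries and put the question to the other levels, one name at a time. Without the dispersion term in the name, the single points give a barrier of 22.9 kcal/mol in electronic energy above the separated molecules at B3LYP/def2-SVP//B3LYP-D3(BJ)/def2-SVP in the gas phase. As for the shift, going from B3LYP-D3(BJ)/def2-SVP to B3LYP/def2-SVP//B3LYP-D3(BJ)/def2-SVP, in electronic energy in the gas phase, raises the barrier, counted from the separated molecules, by 5.6 kcal/mol. What about the next name? There you find a barrier of 22.0 kcal/mol in electronic energy above the separated molecules at M06-2X/def2-TZVP//B3LYP-D3(BJ)/def2-SVP in the gas phase. Set against the starting level, going from B3LYP-D3(BJ)/def2-SVP to M06-2X/def2-TZVP//B3LYP-D3(BJ)/def2-SVP, in electronic energy in the gas phase, raises the barrier, counted from the separated molecules, by 4.7 kcal/mol. One name remains, and with it comes a barrier of 20.6 kcal/mol in electronic energy above the separated molecules at ωB97M-V/def2-TZVP//B3LYP-D3(BJ)/def2-SVP in the gas phase. Here, going from B3LYP-D3(BJ)/def2-SVP to ωB97M-V/def2-TZVP//B3LYP-D3(BJ)/def2-SVP, in electronic energy in the gas phase, raises the barrier, counted from the separated molecules, by 3.3 kcal/mol.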